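`C=[C:4]([O:7]C)/[CH:5]=[C:1](\N)O>>C=[C:4]=[CH:5][C:1](N)(O)[O:7]C` Which has come furthest at the transition state: the old bond between the methoxy oxygen and the inner diene carbon, or the new bond from that oxygen to the carbon bearing the amino and hydroxy groups?

As drawn, the starting material `C=[C:4]([O:7]C)/[CH:5]=[C:1](\N)O` is a methoxy-substituted diene that ends in a carbon with an amino and a hydroxy group. The product `C=[C:4]=[CH:5][C:1](N)(O)[O:7]C` is an allene next to a carbon holding amino, hydroxy and methoxy groups. C1-O7 forms and C4-O7 breaks, and the reacting atoms make a ring of four atoms at the transition state.

The Wiberg bond orders (IAO basis, at B3LYP-D3(BJ)/def2-SVP) of the bonds that change, each at the reactant end of the path, at the transition state and at the product end: C1-O7 0.00, 0.36, 0.90; C4-O7 1.03, 0.43, 0.00; C1-C5 1.55, 1.04, 0.93; C4-C5 1.12, 1.62, 1.92.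

For the methoxy group on its way across, of the bonds that form or break, C4-O7, which breaks, has come furthest at the transition state, 58% of its change in bond order, and C1-O7, which forms, least, 40%.

Atom by atom, the IAO charge, at B3LYP-D3(BJ)/def2-SVP, in e at the reactant end of the path, the transition state, the product end: C1 0.34, 0.47, 0.50; C5 -0.34, -0.37, -0.23; C4 0.22, 0.18, 0.04; O7 -0.34, -0.47, -0.42.

O7 is the methoxy oxygen, bonded to its methyl group throughout, and among the labelled atoms O7 has become more negative by 0.13 e on the way to the transition state, more than any other. C1 is the chain-end carbon that holds the amino and hydroxy groups and sits next to the C5 methine, and on the way to the transition state C1 has become more positive by 0.13 e: the largest such shift among the labelled atoms. Signs left aside, there is more charge on the labelled atoms at the transition state than at the reactant end of the path or at the product end. Added up over the changing bonds that end at one atom, the Wiberg orders at the reactant end of the path, at the transition state and at the product end come to: O7 (C1-O7 and C4-O7): 1.03, 0.79, 0.90, lowest at the transition state; C1 (C1-O7 and C1-C5): 1.55, 1.40, 1.83, lowest at the transition state.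

For this shift of the methoxy group from C4 to C1 the calculation gives a barrier of 63.6 kcal/mol in electronic energy above the minimum at the reactant end of the path at ωB97M-V/def2-TZVP//B3LYP-D3(BJ)/def2-SVP in the gas phase.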